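What sits on the reacting atoms before anything moves? In `C[C:1](C)=[N+:4]=[N-:6].CCC/[CH:8]=[CH:2]/C>>CCC[C@@H:8]1[C:1](C)(C)[N:4]=[N:6][C@H:2]1C`, C1 carries two methyl groups and is bonded to N4, which is bonded to the terminal N6. On the alkene side, C8 carries a propyl chain and C2 carries a methyl group. Which bonds have to change? C1-C8 forms and N6-C2 forms, and a five-membered ring closes in the product; C1-N4 drops to a single bond and C8-C2 drops to a single bond.

As drawn, from left to right, this step is a 1,3-dipolar cycloaddition of a diazo compound to an alkene.

What might one guess from these structures alone? The forecaster reasoned that the two methyl groups on C1 would make the diazo partner reactive. It also reasoned that an alkene with no electron-withdrawing group would give a mediocre orbital match. The groups on C1, C8 and C2 were expected to add to the barrier. For the whole step, the forecaster reasoned that two new sigma bonds would outweigh the pi bonding given up. The ring was expected to cost only mildly. The lost stabilisation of the diazo group should temper the gain, and the substituents should take a further toll.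

Any number needs a frame first: here the level is ωB97M-V/def2-TZVP//B3LYP-D3(BJ)/def2-SVP in the gas phase, energies are told in electronic energy and a barrier is measured from the separated molecules, save where something else is named. How high does the saddle point stand, then? The calculation gives a 14.7 kcal/mol barrier in electronic energy above the separated molecules at ωB97M-V/def2-TZVP//B3LYP-D3(BJ)/def2-SVP in the gas phase. The blind forecast of 20.0 kcal/mol for the barrier in electronic energy above the separated molecules at ωB97M-V/def2-TZVP//B3LYP-D3(BJ)/def2-SVP in the gas phase turned out 5.3 kcal/mol too high.

From where else can the count start? The partners also form a complex, and counting from it yields an 18.8 kcal/mol barrier in electronic energy above the complex of the two partners at ωB97M-V/def2-TZVP//B3LYP-D3(BJ)/def2-SVP in the gas phase. How far apart do the two zeros lie? Counted from the complex of the two partners the barrier in electronic energy at B3LYP-D3(BJ)/def2-SVP in the gas phase is 5.2 kcal/mol higher than counted from the separated molecules. Keep basis-set superposition in mind: with a double-zeta basis, partners that sit close use each other's basis functions, so the complex and the saddle point both come out a few kcal/mol too low relative to the separated molecules.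

What do other methods make of the same structures? One set of structures, the saddle point and the minima on both sides as optimised at B3LYP-D3(BJ)/def2-SVP, gives a barrier in electronic energy above the separated molecules in the gas phase of 11.7 kcal/mol at B3LYP-D3(BJ)/def2-SVP, 10.6 kcal/mol at B3LYP-D3(BJ)/6-31G(d), 14.1 kcal/mol at B3LYP-D3(BJ)/def2-TZVP, 16.8 kcal/mol at ωB97X-D/def2-TZVP and 14.7 kcal/mol at ωB97M-V/def2-TZVP. Two shifts concern the basis alone: with B3LYP-D3(BJ)/def2-SVP as the reference, B3LYP-D3(BJ)/6-31G(d)//B3LYP-D3(BJ)/def2-SVP gives a barrier, counted from the separated molecules, that is 1.1 kcal/mol lower, in electronic energy in the gas phase; with B3LYP-D3(BJ)/def2-SVP as the reference, B3LYP-D3(BJ)/def2-TZVP//B3LYP-D3(BJ)/def2-SVP gives a barrier, counted from the separated molecules, that is 2.4 kcal/mol higher, in electronic energy in the gas phase. A third changes the functional as well: with B3LYP-D3(BJ)/def2-SVP as the reference, ωB97X-D/def2-TZVP//B3LYP-D3(BJ)/def2-SVP gives a barrier, counted from the separated molecules, that is 5.1 kcal/mol higher, in electronic energy in the gas phase.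

And the surrounding medium? Going from the gas phase to a conductor-like polarizable continuum model of acetonitrile at B3LYP-D3(BJ)/def2-SVP, in electronic energy, moves the barrier, counted from the separated molecules, by 0.7 kcal/mol: the two values count as about the same; going from the gas phase to the SMD (solvation model based on density) continuum model of acetonitrile at B3LYP-D3(BJ)/def2-SVP, in electronic energy, moves the barrier, counted from the separated molecules, by 0.7 kcal/mol: the two values count as about the same. The second solvent comes next: going from the gas phase to a conductor-like polarizable continuum model of toluene at B3LYP-D3(BJ)/def2-SVP, in electronic energy, moves the barrier, counted from the separated molecules, by 0.4 kcal/mol: the two values count as about the same; going from the gas phase to the SMD (solvation model based on density) continuum model of toluene at B3LYP-D3(BJ)/def2-SVP, in electronic energy, moves the barrier, counted from the separated molecules, by 0.9 kcal/mol: the two values count as about the same.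

Where does the step lead? The calculation arrives at a -43.0 kcal/mol reaction energy in electronic energy between the separate, relaxed molecules of the two sides at ωB97M-V/def2-TZVP//B3LYP-D3(BJ)/def2-SVP in the gas phase. The blind forecast of -36.0 kcal/mol for the reaction energy in electronic energy between the separate, relaxed molecules of the two sides at ωB97M-V/def2-TZVP//B3LYP-D3(BJ)/def2-SVP in the gas phase turned out 7.0 kcal/mol too high. The path itself ends on a -38.6 kcal/mol reaction energy in electronic energy between the minima at the two ends of the path at ωB97M-V/def2-TZVP//B3LYP-D3(BJ)/def2-SVP in the gas phase. The same path carries a -29.7 kcal/mol reaction energy in electronic energy between the minima at the two ends of the path at B3LYP-D3(BJ)/def2-SVP in the gas phase.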